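`COC(=O)C[N+:3](=[CH2:2])[O-:5].c1coc([C:9]#[N:8])n1>>COC(=O)C[N:3]1[CH2:2][N:8]=[C:9](c2ncco2)[O:5]1`

`COC(=O)C[N+:3](=[CH2:2])[O-:5].COC[C:9]#[N:8]>>COC[C:9]1=[N:8][CH2:2][N:3](CC(=O)OC)[O:5]1`

The two reactions drawn here belong to one class: read from left to right, each is a 1,3-dipolar cycloaddition of a nitrone to a cyano group.

The single change between the two structures is the group on C9, an atom of the cyano group that gains a bond in the reaction: the oxazol-2-yl member carries an oxazol-2-yl ring there, and the methoxymethyl member carries a methoxymethyl group. The oxazol-2-yl ring has five members, among them one oxygen and one nitrogen, and it is attached through the carbon that lies between those two atoms. The methoxymethyl group is attached through its methylene carbon, which bears a methoxy oxygen. The nitrone is the same molecule in both members. Its N3 holds a formal positive charge and is bonded to three groups: the methylene carbon C2 through a drawn double bond, the oxygen O5, which holds a formal negative charge, and a side chain that ends in a methyl ester. In each partner, C9 is triple-bonded to N8. Two bonds form in both members, C2-N8 and O5-C9, and none breaks. C2-N3 drops to a single bond, and N8-C9 drops to a double bond. Each product contains a new five-membered ring that runs through O5, N3, C2, N8 and C9. N3 keeps the ester side chain and is now neutral, C2 is a ring methylene between N3 and N8, and C9 bears the varied group outside the new ring.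

Both levels use one set of geometries, optimised at B3LYP-D3(BJ)/def2-SVP; gaps of 1.0 kcal/mol or less are left uncalled; the barriers are given in electronic energy, in the gas phase; the two barriers have the same kind of zero: the separated molecules. At B3LYP-D3(BJ)/def2-SVP the barrier is 4.5 kcal/mol for the oxazol-2-yl member and 3.3 kcal/mol for the methoxymethyl member; the gap is 1.2 kcal/mol, and the lower barrier is the methoxymethyl member's. At B3LYP-D3(BJ)/def2-TZVP the calculation gives 9.8 kcal/mol for the oxazol-2-yl member and 9.2 kcal/mol for the methoxymethyl member; at 0.6 kcal/mol apart the two are too close to call. With the change of level the oxazol-2-yl member's barrier moves by +5.3 kcal/mol and the methoxymethyl member's by +5.9 kcal/mol: the gap (the methoxymethyl member's barrier less the oxazol-2-yl member's) goes from -1.2 kcal/mol to -0.6 kcal/mol and so moves by 0.6 kcal/mol. Over 36 counted pairs, made of 31 reactions of this class, a single barrier moves by a median of 4.6 kcal/mol, the gap of a pair by a median of 0.5 kcal/mol, signs left aside; eight of ten gaps stay within 0.7 kcal/mol; counted over the 26 pairs whose gap is called at B3LYP-D3(BJ)/def2-SVP: the same order at B3LYP-D3(BJ)/def2-TZVP in 21, the other order in none, too close to call in 5; the count takes in this pair too. As for a further pair of this class, what the gap is at B3LYP-D3(BJ)/def2-SVP serves as the estimate at B3LYP-D3(BJ)/def2-TZVP, and eight of ten stay within 0.7 kcal/mol of that; a barrier by itself moves by 4.6 kcal/mol in the median, at least twice as far as a gap (0.5 kcal/mol); none of these numbers says how accurate either level is. Worked on this pair: a move of 0.6 kcal/mol, within the allowance of 0.7 kcal/mol; the order of the two is called at B3LYP-D3(BJ)/def2-SVP and too close to call at B3LYP-D3(BJ)/def2-TZVP.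

How often such an estimate holds was counted on some computed cases of the class; for further cases it may hold less often.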